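`O=C(c1ccco1)[C@H]1C[C@@H:4]2[CH:1]=[CH:5][C@H:8]1[N:6]=[N:2]2`

Let us start with what is on the board. C4 and C8 are the two bridgeheads, and they are linked by three bridges: the C1-C5 double bond, the N2-N6 double bond and a pair of saturated carbons. C4 carries N2 and has a ring methylene beside it. C8 carries N6, and beside it stands the ring carbon that bears the furyl ketone group.

We write the step as `O=C(c1ccco1)[C@H]1C[C@@H:4]2[CH:1]=[CH:5][C@H:8]1[N:6]=[N:2]2>>O=C(c1ccco1)[C@H]1C[CH:4]=[CH:1][CH:5]=[CH:8]1.[N:2]#[N:6]`.

As drawn, from left to right, this step is a retro-Diels-Alder loss of dinitrogen from the bridged adduct of an azine and an alkene or allene.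

From the drawing, C4-N2 and N6-C8 break, and the nitrogen pair leaves as `N#N`. The carbon ring stays behind as the diene `O=C(c1ccco1)[C@@H]1[CH:8]=[CH:5][CH:1]=[CH:4]C1`. C4-C1 and C8-C5 each rise to a double bond, and C5-C1 drops to a single bond.

What should that cost? The forecaster reasoned that both carbon-nitrogen bonds would break in one pericyclic event. It expected the ring double bond to stand ready for the electron flow. The stable triple bond of the departing dinitrogen should make the breaking bonds weak, and the climb should end early. The forecaster expected only a mild effect from the ketone. For the overall energy, the forecaster reasoned that weak carbon-nitrogen bonds would be traded for a triple bond and a conjugated diene. It mistakenly expected the extra particle to add to the gain: that is an entropy effect, which does not enter the electronic energy being forecast.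

Now we need energies. The level is ωB97M-V/def2-TZVP//B3LYP-D3(BJ)/def2-SVP in the gas phase, the energies are given in electronic energy and a barrier is counted from the reactant at its lowest located minimum, unless something else is named.

The calculation arrives at a 10.2 kcal/mol barrier at ωB97M-V/def2-TZVP//B3LYP-D3(BJ)/def2-SVP in the gas phase, in electronic energy, above the reactant at its lowest located minimum. The blind forecast of 19.0 kcal/mol for the barrier in electronic energy above the reactant at its lowest located minimum at ωB97M-V/def2-TZVP//B3LYP-D3(BJ)/def2-SVP in the gas phase was 8.8 kcal/mol too high.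

Where can the count begin? The second starting point gives a 10.2 kcal/mol barrier at ωB97M-V/def2-TZVP//B3LYP-D3(BJ)/def2-SVP in the gas phase, in electronic energy, above the minimum at the reactant end of the path.

Now we hold the structures and change the method. Keeping the structures of the saddle point and of the minima on both sides as B3LYP-D3(BJ)/def2-SVP gave them, the barrier in electronic energy above the reactant at its lowest located minimum in the gas phase is 6.7 kcal/mol at B3LYP-D3(BJ)/def2-SVP, 6.4 kcal/mol at B3LYP-D3(BJ)/6-31G(d), 5.5 kcal/mol at B3LYP-D3(BJ)/def2-TZVP, 11.6 kcal/mol at ωB97X-D/def2-SVP and 10.2 kcal/mol at ωB97M-V/def2-TZVP. Within one functional we have two shifts to note. Going from B3LYP-D3(BJ)/def2-SVP to B3LYP-D3(BJ)/6-31G(d)//B3LYP-D3(BJ)/def2-SVP, in electronic energy in the gas phase, moves the barrier, counted from the reactant at its lowest located minimum, by 0.3 kcal/mol: the two values count as about the same. Next, going from B3LYP-D3(BJ)/def2-SVP to B3LYP-D3(BJ)/def2-TZVP//B3LYP-D3(BJ)/def2-SVP, in electronic energy in the gas phase, lowers the barrier, counted from the reactant at its lowest located minimum, by 1.2 kcal/mol. A change of functional comes at the end of the list: going from B3LYP-D3(BJ)/def2-SVP to ωB97X-D/def2-SVP//B3LYP-D3(BJ)/def2-SVP, in electronic energy in the gas phase, raises the barrier, counted from the reactant at its lowest located minimum, by 4.9 kcal/mol.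

Where does the step lead?

We find a -38.2 kcal/mol reaction energy at ωB97M-V/def2-TZVP//B3LYP-D3(BJ)/def2-SVP in the gas phase, in electronic energy, between the separate, relaxed molecules of the two sides. The blind forecast of -50.0 kcal/mol for the reaction energy in electronic energy between the separate, relaxed molecules of the two sides at ωB97M-V/def2-TZVP//B3LYP-D3(BJ)/def2-SVP in the gas phase was 11.8 kcal/mol too low. We note a -39.5 kcal/mol reaction energy at ωB97M-V/def2-TZVP//B3LYP-D3(BJ)/def2-SVP in the gas phase, in electronic energy, between the minima at the two ends of the path. We add a -37.4 kcal/mol reaction energy at B3LYP-D3(BJ)/def2-SVP in the gas phase, in electronic energy, between the minima at the two ends of the path.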